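Start with what hangs on the atoms that react, in the reaction as drawn: an ethyl group on one end of the chain, a methyl group on the other, and an ester carbon with an oxazole ring on one of the two oxygens: `CC[C:3](=[O:6])/[CH:2]=[C:7](/C)[O:9][C:1](=O)c1ncco1>>CC/[C:3]([O:6][C:1](=O)c1ncco1)=[CH:2]/[C:7](C)=[O:9]`.

The step drawn here, read from left to right, is a 1,5-shift of an acyl group between the two oxygens of an enol ester of a 1,3-dicarbonyl compound.

Take the left-hand structure atom by atom. C3 is a ketone carbon: it carries the ethyl group, the double bond to O6 and a single bond to C2. C2 is an alkene carbon with one hydrogen on it and no other group. C7, at the other end of the carbon-carbon double bond, carries the methyl group and O9. O9 links C7 to C1, the carbonyl carbon of the ester. C1 carries its own carbonyl oxygen and the oxazole ring, joined through the ring carbon that stands between the nitrogen and the oxygen. The oxazole is a five-membered ring, and it is drawn the same on both sides of the arrow.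

Now the bonds. O6-C1 forms and O9-C1 breaks, so C1 leaves O9 and ends up on O6. C1 takes its carbonyl oxygen and the oxazole ring with it. The four bonds of the chain between the two oxygens change their order in the same step. C3-C2 rises to a double bond and C7-O9 rises to a double bond. O6-C3 drops to a single bond and C2-C7 drops to a single bond.

That gives the right-hand structure, `CC/[C:3](=[CH:2]/[C:7](C)=[O:9])[O:6][C:1](=O)c1ncco1`. There C3 carries the ethyl group, the ester oxygen O6 and the double bond to C2. C7 is now the ketone carbon, with the methyl group and the double bond to O9. C2 still has its one hydrogen. The ketone has gone from the ethyl end of the chain to the methyl end, and the enol ester from the methyl end to the ethyl end. The ethyl group, the methyl group and the oxazole ring are drawn unchanged in both structures.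

How far a bond has come means the share that it has made of its change in Wiberg bond order between the path's two ends; energies are electronic, at B3LYP-D3(BJ)/def2-SVP, in the gas phase, counted from the minimum at the reactant end of the path. The step has a barrier of 14.1 kcal/mol and a reaction energy of +0.6 kcal/mol. The saddle point in numbers: O6-C1 1.69 Å (bond order 0.52) and O9-C1 1.69 Å (bond order 0.52). There the two forming and breaking bonds have come 50% of their way on the mean; in its class, 73 steps computed alike, the median is 50% and eight of ten lie between 49% and 51%: this step lies at that median. These steps split at their median reaction energy, +0.3 kcal/mol: the half with the lower reaction energies has its saddle points at a median of 50%, the other half at 51%: within a point of each other: in this class the two halves do not part; this step is of the half with the higher reaction energies. Three classes, computed alike and ordered by their median reaction energies, each with that median and, behind it, the median of how far the bonds have come at its saddle points: a Curtius rearrangement, 165 steps: -47.7 kcal/mol, 35%; a rearrangement of an isocyanide to a nitrile, 195 steps: -19.3 kcal/mol, 61%; this step's class, 73 steps: +0.3 kcal/mol, 50%. Eight of ten or more of the steps of this step's class keep within one point of its median; allow for as much on a next step of the class. At the more reliable ωB97M-V/def2-TZVP the median reaction energy for the Curtius rearrangement would be about -56 kcal/mol in place of -47.7 kcal/mol.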